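`C[C:6]1=[C:7](C)[C@@H:5](F)[C:2]1=O>>C[C:6](/[C:7](C)=[CH:5]/F)=[C:2]=O`

`C[C:6]1=[C:7](C)[C@@H:5](C)[C:2]1=O>>C[C:6](/[C:7](C)=[CH:5]/C)=[C:2]=O`

As drawn, from left to right, either reaction is an electrocyclic ring opening of a cyclobutenone to a vinylketene.

In both the fluoro member and the methyl member, the starting molecule is a four-membered carbon ring holding a ketone and a double bond, with a methyl group on each carbon of that double bond. By the labels, C2 is the carbonyl carbon, C6 and C7 are the double-bonded ring carbons, and C5 is the ring carbon between C7 and C2, carrying one hydrogen. The bond changes are the same in both: C2-C5 breaks and the ring opens. C2-C6 rises to a double bond, C7-C5 rises to a double bond, and C6-C7 drops to a single bond. The one group that differs stands on C5, an atom that loses a bond: a fluorine atom in the fluoro member, a methyl group in the methyl member. Each product is an open chain, with the ketene unit at C2 and C6 and, on C7, an alkene ending at C5, which keeps its hydrogen and its group.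

Every barrier below is computed at B3LYP-D3(BJ)/def2-SVP in the gas phase; a gap is called only where it is larger than 1.0 kcal/mol; each structure is optimised at B3LYP-D3(BJ)/def2-SVP, and the harmonic frequencies are computed on it at the same level; either member's barrier starts from the reactant at its lowest located minimum; to get the zero-point-corrected energy, the harmonic vibrations' zero-point energy is added to the electronic energy. In electronic energy one finds a barrier of 25.0 kcal/mol for the fluoro member and of 27.7 kcal/mol for the methyl member: the two lie 2.7 kcal/mol apart, and the fluoro member has the lower barrier. In the zero-point-corrected energy the calculation gives 23.3 kcal/mol for the fluoro member and 25.7 kcal/mol for the methyl member: the two lie 2.4 kcal/mol apart, and the fluoro member has the lower barrier. From electronic energy to the zero-point-corrected energy the fluoro member's barrier moves by -1.7 kcal/mol and the methyl member's by -2.0 kcal/mol: the gap (the methyl member's barrier less the fluoro member's) goes from +2.7 kcal/mol to +2.4 kcal/mol and so moves by 0.3 kcal/mol. Taking the counted pairs of the class together, 350 pairs of 307 reactions, the median size of a barrier's move is 1.7 kcal/mol, that of a gap's move 0.1 kcal/mol; 0.2 kcal/mol or less holds for eight of ten gaps; where the gap is called in electronic energy, in 237 pairs, the order holds in the zero-point-corrected energy in 230, turns in none and is too close to call in 7; this pair is among those counted. For a further pair of this class, what the gap is in electronic energy serves as the estimate in the zero-point-corrected energy, and 0.2 kcal/mol is what eight of ten keep within; the barriers themselves move at least twice as far: 1.7 kcal/mol in the median against 0.1 kcal/mol; how true the harmonic treatment is lies outside these numbers. With 0.3 kcal/mol, the move of this pair's gap lies beyond the 0.2 kcal/mol that eight of ten keep; the fluoro member has the lower barrier in electronic energy and in the zero-point-corrected energy alike: the order holds.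

How often such an estimate holds was counted on some computed cases of the class; for further cases it may hold less often.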